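Look at `CC[C:5]1=[CH:4][CH2:3][C:6](=O)[O:7][C@@H:9]1c1ccccc1` and ask which groups sit on the reacting atoms. C9 carries a phenyl group and is bonded to O7. C6 is a carbonyl carbon, bonded to O7 and to the methylene carbon C3. C5, next to C9, carries an ethyl group and is double-bonded to C4. Count round the ring and you find six atoms: C3, C4, C5, C9, O7 and C6.

Now read the whole step as drawn: `CC[C:5]1=[CH:4][CH2:3][C:6](=O)[O:7][C@@H:9]1c1ccccc1>>CC/[C:5]([CH:4]=[CH2:3])=[CH:9]\c1ccccc1.O=[C:6]=[O:7]`. The step drawn here, read from left to right, is a retro-hetero-Diels-Alder loss of carbon dioxide from a 3,6-dihydro-2-pyranone to a diene.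

What has to change? Two bonds break, C3-C6 and C9-O7. C6 and O7 leave with the carbonyl oxygen as carbon dioxide, and O7-C6 rises to a double bond. In the diene `[CH2:3]=[CH:4]/[C:5](=[CH:9]/c1ccccc1)CC`, C3-C4 and C5-C9 each rise to a double bond, and C4-C5 drops to a single bond.

How high is the saddle point of this step, and how far does that number differ from level to level? Keep in mind where the structures come from. The saddle point and the minima on both sides were optimised at B3LYP-D3(BJ)/def2-SVP, and every other level here is a single point on those geometries. What follows is electronic energy at B3LYP-D3(BJ)/def2-SVP in the gas phase wherever nothing else is named, with each barrier counted from the reactant at its lowest located minimum.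

Take the shifts one at a time. What does the dispersion term do? At B3LYP-D3(BJ)/def2-SVP, in electronic energy, the D3(BJ) dispersion term moves the barrier, counted from the reactant at its lowest located minimum, by 0.4 kcal/mol, which counts as about the same. Now keep the functional and change the basis set. In electronic energy in the gas phase, the change from B3LYP-D3(BJ)/def2-SVP to B3LYP-D3(BJ)/def2-TZVP//B3LYP-D3(BJ)/def2-SVP lowers the barrier, counted from the reactant at its lowest located minimum, by 3.9 kcal/mol. Next take a level that differs in both functional and basis set. In electronic energy in the gas phase, the change from B3LYP-D3(BJ)/def2-SVP to M06-2X/6-31G(d)//B3LYP-D3(BJ)/def2-SVP raises the barrier, counted from the reactant at its lowest located minimum, by 10.0 kcal/mol. And a level that differs in its functional alone? In electronic energy in the gas phase, the change from B3LYP-D3(BJ)/def2-SVP to ωB97X-D/def2-SVP//B3LYP-D3(BJ)/def2-SVP raises the barrier, counted from the reactant at its lowest located minimum, by 8.8 kcal/mol.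

And the barriers themselves? On the geometries optimised at B3LYP-D3(BJ)/def2-SVP, the saddle point's and those of the minima on both sides, the barrier in electronic energy above the reactant at its lowest located minimum in the gas phase comes to 35.2 kcal/mol at B3LYP-D3(BJ)/def2-SVP, 34.8 kcal/mol at B3LYP/def2-SVP, 31.4 kcal/mol at B3LYP-D3(BJ)/def2-TZVP, 45.3 kcal/mol at M06-2X/6-31G(d) and 44.0 kcal/mol at ωB97X-D/def2-SVP.

What about the two sides of the step, set against each other? In the same order of levels, the calculation starts with a 1.0 kcal/mol reaction energy in electronic energy between the separate, relaxed molecules of the two sides at B3LYP-D3(BJ)/def2-SVP in the gas phase. Next comes a -4.3 kcal/mol reaction energy in electronic energy between the separate, relaxed molecules of the two sides at B3LYP/def2-SVP//B3LYP-D3(BJ)/def2-SVP in the gas phase, and then a -5.5 kcal/mol reaction energy in electronic energy between the separate, relaxed molecules of the two sides at B3LYP-D3(BJ)/def2-TZVP//B3LYP-D3(BJ)/def2-SVP in the gas phase. The remaining two levels give a 7.0 kcal/mol reaction energy in electronic energy between the separate, relaxed molecules of the two sides at M06-2X/6-31G(d)//B3LYP-D3(BJ)/def2-SVP in the gas phase and a 6.1 kcal/mol reaction energy in electronic energy between the separate, relaxed molecules of the two sides at ωB97X-D/def2-SVP//B3LYP-D3(BJ)/def2-SVP in the gas phase. Outside that comparison, ωB97M-V/def2-TZVP, which benchmarks usually find more accurate, gives this step a barrier of 42.2 kcal/mol and a reaction energy of +2.6 kcal/mol on the same geometries. Whether the step is uphill or downhill therefore depends on the level.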